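The forecaster thought at once of the two sulfur centres in the drawing. The reaction as drawn is `COCC[S:8]C.C[S+:3](C)[CH3:6]>>COCC[S@+:8](C)[CH3:6].C[S:3]C`. The step drawn here, read from left to right, is a bimolecular transfer of an alkyl group from an onium salt to a sulfide. Partner A is `COCC[S:8]C`, which bears S8, and partner B is `C[S+:3](C)[CH3:6]`, which bears S3 and C6. In partner A, S8 is bonded to a methyl group and to a two-carbon chain that ends in a methoxy group, and S8 has no formal charge. In partner B, S3 carries three methyl groups and the formal positive charge, and C6 is one of those three methyl carbons. The ether oxygen stands two carbons away from S8. S8-C6 forms and C6-S3 breaks. On the product side the formal positive charge stands on S8 in `COCC[S+](C)C`, and `CSC` carries none.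

The forecaster reasoned that the two sides would differ only in the groups on sulfur. It reasoned that the ether oxygen would pull weakly on S8 through the chain and would make S8 a slightly weaker nucleophile than the sulfur of the departing molecule. The forecaster inferred that the two sides should lie close in energy. The transition state should then be central. The forecaster assumed that C6 would sit between the two sulfur atoms at the saddle point. Both carbon-sulfur distances should be stretched beyond a normal bond. The forecaster expected S8-C6 to be a touch shorter than C6-S3 at the saddle point because the incoming sulfur should be the weaker nucleophile, and that difference should be too small to move the transition state from the centre. The forecaster pictured the polar medium removing much of the electrostatic stabilisation of the complex of the two partners. It judged that the barrier should lie close to that of a degenerate exchange between soft sulfur centres.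

The calculation takes up the same structures. Energies are given in electronic energy with zero-point energy at ωB97M-V/def2-TZVP//B3LYP-D3(BJ)/ma-def2-SVP (with p functions on hydrogen) in a conductor-like polarizable continuum model of acetonitrile and a barrier is counted from the complex of the two partners, unless something else is named; the geometries were optimised in that medium too. The path runs in one stage. The frontier orbitals of the two partners stand at the HOMO of partner A at -6.3 eV at B3LYP-D3(BJ)/ma-def2-SVP (with p functions on hydrogen) and the LUMO of partner B at -0.3 eV at B3LYP-D3(BJ)/ma-def2-SVP (with p functions on hydrogen). The other pairing has the HOMO of partner B at -9.4 eV at B3LYP-D3(BJ)/ma-def2-SVP (with p functions on hydrogen) and the LUMO of partner A at 0.3 eV at B3LYP-D3(BJ)/ma-def2-SVP (with p functions on hydrogen). The gap from the HOMO of partner B to the LUMO of partner A at B3LYP-D3(BJ)/ma-def2-SVP (with p functions on hydrogen), 9.7 eV, is larger than the gap from the HOMO of partner A to the LUMO of partner B at B3LYP-D3(BJ)/ma-def2-SVP (with p functions on hydrogen), 6.0 eV.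

What does the step cost in energy? The balance between its two ends is a 1.8 kcal/mol reaction energy at ωB97M-V/def2-TZVP//B3LYP-D3(BJ)/ma-def2-SVP (with p functions on hydrogen) in a conductor-like polarizable continuum model of acetonitrile, in electronic energy with zero-point energy, between the minima at the two ends of the path. The climb comes out as a 28.2 kcal/mol barrier at ωB97M-V/def2-TZVP//B3LYP-D3(BJ)/ma-def2-SVP (with p functions on hydrogen) in a conductor-like polarizable continuum model of acetonitrile, in electronic energy with zero-point energy, above the complex of the two partners. The blind forecast of 21.0 kcal/mol for the barrier in electronic energy with zero-point energy above the complex of the two partners at ωB97M-V/def2-TZVP//B3LYP-D3(BJ)/ma-def2-SVP (with p functions on hydrogen) in a conductor-like polarizable continuum model of acetonitrile was 7.2 kcal/mol too low.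

What do the bonds look like at the saddle point? The three reacting atoms there have an angle S8-C6-S3 of 176° at the transition state. The breaking bond starts from C6-S3 at 1.81 Å at the reactant end of the path and passes through C6-S3 at 2.39 Å at the transition state. The forecast of 2.38 Å for C6-S3 was 0.01 Å too short, which counts as a hit. The new bond stands at S8-C6 at 2.36 Å. The forecast of 2.32 Å for S8-C6 was 0.04 Å too short, which counts as a hit. The path ends with S8-C6 at 1.81 Å at the product end of the path. S8-C6 at the transition state, 2.36 Å, and C6-S3, 2.39 Å, are about the same.

How far have the two bonds come, and where does the charge stand? For these questions, charges are IAO charges and bond orders are Wiberg bond orders in the IAO basis, at B3LYP-D3(BJ)/ma-def2-SVP (with p functions on hydrogen). The incoming sulfur pairs S8 with a charge of 0.03 e at the reactant end of the path with S8 with a charge of 0.32 e at the transition state. The departing sulfur pairs S3 with a charge of 0.76 e at the reactant end of the path with S3 with a charge of 0.32 e at the transition state. The transferred carbon pairs C6 with a charge of -0.49 e at the reactant end of the path with C6 with a charge of -0.34 e at the transition state. The saddle point has S8-C6 with a bond order of 0.47 and C6-S3 with a bond order of 0.44. S8-C6 stands at 47% of its change in bond order, and C6-S3 stands at 56% of its change in bond order. The two forming and breaking bonds have made 52% of their change in bond order on average. The blind forecast that the transition state would be central holds: the saddle point is central.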